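Step for my notes, as drawn: `FC(F)(F)c1cccc(-c2cccc[n:8]2)c1.[CH2:3]1[O:9][O:1]1>>FC(F)(F)c1cccc(-c2cccc[n+:8]2[O-:9])c1.[CH2:3]=[O:1]`. As drawn, from left to right, this step is an oxidation of a pyridine at nitrogen to its N-oxide by a dioxirane.

Groups at the reacting atoms first. N8 sits in a six-membered pyridine ring, with no hydrogen on it and no formal charge. It has two ring neighbours: one carbon carries a hydrogen, the other carries a phenyl ring through a single bond between the two rings. The remaining three ring carbons each carry a hydrogen as well. On the phenyl ring, a trifluoromethyl group stands meta to that link, with one ring carbon and its hydrogen between the two substituted positions.

The partner is a neutral three-membered ring of two oxygens and one carbon. Its carbon, C3, is a methylene end with two hydrogens and is bonded to both O9 and O1. O9 and O1 are also bonded to each other, and neither oxygen bears any other group.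

Now the changes. O9 is the oxygen that ends up on nitrogen. Two bonds break at O9, O9-O1 and O9-C3, which opens the three-membered ring, and N8-O9 forms. In the new molecule N8 bears O9 and a formal plus charge, and O9, bonded to N8 alone, bears a formal minus charge. O1-C3 rises to a double bond, and that pair with the two hydrogens on C3 is formaldehyde.

Both barriers count from the separated molecules, at B3LYP-D3(BJ)/def2-SVP, with geometries and harmonic frequencies of that level, as ideal gases at 298.15 K and 1 atm each; in this class two molecules meet at the saddle point. Three terms lead from the electronic barrier to the free energy of activation: zero-point energy, thermal enthalpy, and minus the temperature times the entropy, each as a change. The correction of +12.1 kcal/mol carries this step's electronic barrier, 9.8 kcal/mol, to the barrier in free energy, 21.9 kcal/mol. At the saddle point the two partners travel and tumble as one body; the free motion that is lost shows in the entropy term, +12.2 kcal/mol by itself. The median of the corrections over 33 counted steps of this class is +11.9 kcal/mol; between +9.9 kcal/mol and +12.5 kcal/mol lie four of five; the step told here lies inside that range. Adding 11.9 kcal/mol to the electronic barrier of each of these steps gave the one in free energy to within 2.0 kcal/mol in at least four cases in five: the margin to keep. The rule's answer for this step is 21.7 kcal/mol, the calculated barrier 21.9 kcal/mol; they part by 0.2 kcal/mol: inside the margin.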